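`Fc1c(F)c(F)c([C:8]#[C:9][CH2:3][O:1][CH:4]=[CH2:5])c(F)c1F`

Start with what hangs on the triple bond. C8 carries a pentafluorophenyl ring, and C9 carries the methylene carbon C3. C3 is bonded to the ether oxygen O1, and O1 is bonded to a vinyl group, C4 with its terminal methylene C5. The step as drawn is `Fc1c(F)c(F)c([C:8]#[C:9][CH2:3][O:1][CH:4]=[CH2:5])c(F)c1F>>Fc1c(F)c(F)c([C:8]([CH2:5][CH:4]=[O:1])=[C:9]=[CH2:3])c(F)c1F`. As drawn, from left to right, this step is a propargyl Claisen-type [3,3]-sigmatropic rearrangement to an allene. Reading the two sides against each other, C5-C8 forms and O1-C3 breaks. C4-O1 rises to a double bond, the aldehyde of the right-hand side, and C5-C4 drops to a single bond. C3-C9 rises to a double bond, and the triple bond C9-C8 ends as the other double bond of the allene. At the transition state the reacting atoms C5, C4, O1, C3, C9 and C8 form a ring of six atoms.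

The forecaster reasoned that no intermediate was possible. It reasoned that the electrons would move around the ring in a single event, so the path should run in one stage. The forecaster expected O1-C3 to loosen before C5-C8 got far along. It judged that the transition state would sit near the middle of the path. The forecaster thought that the electron-pulling ring on C8 would make C8 the electrophilic end of the alkyne (a mistake, since such a ring makes the far carbon, C9, the electrophilic end) and lower the barrier against an unsubstituted propargyl ether.

Now to the calculation. In what comes next, energies are given in electronic energy at B3LYP-D3(BJ)/def2-SVP in the gas phase and a barrier is counted from the minimum at the reactant end of the path, unless something else is named. Throughout, charges are IAO charges and bond orders are Wiberg bond orders in the IAO basis.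

Does the path stop anywhere at an intermediate? The blind forecast that the path would run in one stage holds: the path runs in one stage.

Where does the transition state lie? 40% of the stretch of the path in which the bonds change lies before the transition state. The atoms to watch there are C5, C8, O1 and C3: once 40% of the stretch of the path in which the bonds change lies behind, the electronic energy at B3LYP-D3(BJ)/def2-SVP in the gas phase has come to 27.5 kcal/mol above the minimum at the reactant end of the path; C5-C8 measures 2.22 Å (bond order 0.32), O1-C3 measures 1.82 Å (0.50). On the position of the saddle point, the blind forecast that the transition state would be central holds: judged by how far the bond changes have come at the transition state, 40% on average (under 40% early, over 60% late), the transition state is central; the per cent of the stretch says where it lies on the way, which is another measure.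

Where along the stretch does each of O1-C3 and C5-C8 reach its midpoint? O1-C3 is half changed at 42% of the stretch of the path in which the bonds change, and C5-C8 is half changed at 53% of that stretch. Turning to their sequence, the blind forecast that O1-C3 would change before C5-C8 along the path has the numbers leaning its way: they put O1-C3 ahead, though not by enough on every measure for a firm call.

How high is the climb? The calculation has a 32.0 kcal/mol barrier at ωB97M-V/def2-TZVP//B3LYP-D3(BJ)/def2-SVP in the gas phase, in electronic energy, above the minimum at the reactant end of the path. Beside it stands a 27.5 kcal/mol barrier at B3LYP-D3(BJ)/def2-SVP in the gas phase, in electronic energy, above the minimum at the reactant end of the path. The blind forecast of 30.0 kcal/mol for the barrier in electronic energy above the minimum at the reactant end of the path at B3LYP-D3(BJ)/def2-SVP in the gas phase was 2.5 kcal/mol too high.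

Staying with C5-C8 and O1-C3, once 98% of the stretch of the path in which the bonds change lies behind, the electronic energy at B3LYP-D3(BJ)/def2-SVP in the gas phase has come to 3.4 kcal/mol below the minimum at the reactant end of the path; C5-C8 measures 1.59 Å (bond order 0.91), O1-C3 measures 2.38 Å (0.04). The path goes on beyond the point at 98% of that stretch: the energy there is still 17.2 kcal/mol above the minimum at the product end of the path. The step has a reaction energy of -20.6 kcal/mol at B3LYP-D3(BJ)/def2-SVP in the gas phase, in electronic energy, between the minima at the two ends of the path.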